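This discussion treats a single step and stays with what its computed path shows. At the reactant end of that path every bond stands as drawn in the two molecules `CC(C)/[CH:5]=[N+:3](/C)[CH2-:1]` and `CC[C:9]#[CH:8]`. The step as a whole is written `CC(C)/[CH:5]=[N+:3](/C)[CH2-:1].CC[C:9]#[CH:8]>>CC[C:9]1=[CH:8][CH2:1][N:3](C)[C@H:5]1C(C)C`. As drawn, from left to right, this step is a 1,3-dipolar cycloaddition of an azomethine ylide to an alkyne.

Read the ylide atom by atom. C1 is a methylene end with a formal negative charge, bonded to N3. N3 carries a formal positive charge and a methyl group, and it is double-bonded to C5. C5 bears one hydrogen and an isopropyl group. In the alkyne, C8 is the terminal carbon with its hydrogen, and C9 bears an ethyl group; the two are joined by a triple bond.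

The drawn product demands two new bonds: C5-C9 forms and C1-C8 forms. These close a ring of five atoms, running C1, N3, C5, C9, C8. In the same step C5-N3 drops to a single bond, and C9-C8 is drawn as a double bond on the product side. N3 ends up neutral with its methyl group, C5 is a stereocentre with its isopropyl group, and the ethyl group stands on C9, next to C5. The product as drawn carries no formal charges.

To follow the path, two conventions are needed. Energies are given in electronic energy at B3LYP-D3(BJ)/def2-SVP in the gas phase and a barrier is counted from the complex of the two partners, unless something else is named. Further, bond orders are Wiberg bond orders in the IAO basis.

The pairs to follow are C5 with C9 and C1 with C8. Once 2% of the stretch of the path in which the bonds change lies behind, the electronic energy at B3LYP-D3(BJ)/def2-SVP in the gas phase has come to 2.9 kcal/mol above the complex of the two partners; C5-C9 measures 2.83 Å (bond order 0.07), C1-C8 measures 2.79 Å (0.07).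

Where does the transition state lie? The transition state lies at 28% of the stretch of the path in which the bonds change. At that place C5 and C9, and C1 and C8, are again the atoms to read: once 28% of the stretch of the path in which the bonds change lies behind, the electronic energy at B3LYP-D3(BJ)/def2-SVP in the gas phase has come to 5.4 kcal/mol above the complex of the two partners; C5-C9 measures 2.55 Å (bond order 0.20), C1-C8 measures 2.46 Å (0.23).

How high does the calculation place this saddle point? This step has a barrier that comes to 5.4 kcal/mol in electronic energy above the complex of the two partners at B3LYP-D3(BJ)/def2-SVP in the gas phase. Beside it stands a barrier that comes to 7.2 kcal/mol in electronic energy above the complex of the two partners at ωB97M-V/def2-TZVP//B3LYP-D3(BJ)/def2-SVP in the gas phase.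

How far have the two forming bonds come at the transition state? Early or late is judged here by the bond orders: on average the two forming bonds have come 20% of their way at the transition state (early under 40%, late over 60%), which makes it early; the place on the way, in per cent of the stretch, is a second measure. The path has a single stage.

The path goes on beyond the point at 28% of the stretch of the path in which the bonds change: the energy there is still 80.9 kcal/mol above the minimum at the product end of the path. For the step as a whole, the calculation gives a reaction energy that comes to -75.5 kcal/mol in electronic energy between the minima at the two ends of the path at B3LYP-D3(BJ)/def2-SVP in the gas phase.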